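`c1coc([C:5]([C:6]2=[C:8]([CH3:4])CCC2)=[O:1])c1>>c1coc(/[C:5](=[C:6]2\CCC[C:8]2=[CH2:4])[OH:1])c1`

`C1C[C:8]([CH3:4])=[C:6]([C:5](C2CC2)=[O:1])C1>>C1C[C:8](=[CH2:4])/[C:6](=[C:5](/C2CC2)[OH:1])C1`

As drawn, from left to right, either reaction is a [1,5] sigmatropic shift of hydrogen from a methyl group, cis to the carbonyl group, to the oxygen of an enone or enal, giving a dienol.

Same in the 2-furyl member and the cyclopropyl member: the reactant is a cyclopentene with a methyl group on one alkene carbon and a ketone carbonyl group on the other. In labels, C6 and C8 are the ring's double-bonded pair, C8 holds the methyl carbon C4, and C6 holds the carbonyl carbon C5, which bears O1. The hydrogen that moves is H4, on C4. The drawn change is shared: H4-O1 forms and H4-C4 breaks. Around that, C4-C8 rises to a double bond, C6-C5 rises to a double bond, C8-C6 drops to a single bond and C5-O1 drops to a single bond.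

One group differs, the remaining substituent on C5: a furan ring joined through the carbon next to its ring oxygen in the 2-furyl member, a cyclopropane ring in the cyclopropyl member. It sits directly on a reacting atom: C5 is an end of both C6-C5 and C5-O1, and its neighbour O1 takes up H4. Each product is a dienol: a methylene group on C8, and on C5 a hydroxyl group beside the unchanged furan or cyclopropane ring.

The numbers compared are electronic energies at B3LYP-D3(BJ)/def2-SVP; the energies in both media rest on the geometries optimised in the gas phase; both members' barriers are counted from the reactant at its lowest located minimum; at 1.0 kcal/mol or less a gap counts as too close to call.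

In the gas phase, the 2-furyl member has a barrier of 28.5 kcal/mol and the cyclopropyl member one of 29.6 kcal/mol; the gap is 1.1 kcal/mol, and the lower barrier is the 2-furyl member's.

The 2-furyl member comes to a barrier of 29.8 kcal/mol in a conductor-like polarizable continuum model of acetonitrile, the cyclopropyl member to one of 30.8 kcal/mol; at 1.0 kcal/mol apart the two are too close to call.

From the gas phase to the conductor-like model of acetonitrile the 2-furyl member's barrier moves by +1.3 kcal/mol and the cyclopropyl member's by +1.2 kcal/mol; the cyclopropyl member's barrier less the 2-furyl member's makes a gap of +1.1 kcal/mol before the change and of +1.0 kcal/mol after, a move of 0.1 kcal/mol.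

Across 199 counted pairs of 138 reactions in this class, 1.2 kcal/mol is the median size of a barrier's move and 0.2 kcal/mol that of a gap's; eight of ten gaps move by 0.5 kcal/mol or less; 77 of the pairs have a gap that is called in the gas phase: in the conductor-like model of acetonitrile the order is kept in 65 of these, turned round in none and too close to call in 12; the class's count takes in this pair too.

Where a further pair of the class comes in, the gap in the gas phase stands for the gap in the conductor-like model of acetonitrile, give or take 0.5 kcal/mol in eight cases of ten; the barriers themselves move at least twice as far: 1.2 kcal/mol in the median against 0.2 kcal/mol; these numbers leave aside how near the continuum model comes to the truth.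

This pair's gap moves by 0.1 kcal/mol, within the allowance of 0.5 kcal/mol; and the order that is called in the gas phase cannot be called in the conductor-like model of acetonitrile.

How often such an estimate holds was counted on some computed cases of the class; for further cases it may hold less often.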